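`COC[C-:4]([CH:1]=[CH2:5])[N+:7]#[C:9]C>>COC[C:4]1=[CH:1][CH2:5][C:9](C)=[N:7]1`

`CO[C-:4]([CH:1]=[CH2:5])[N+:7]#[C:9]C>>CO[C:4]1=[CH:1][CH2:5][C:9](C)=[N:7]1`

As drawn, from left to right, either reaction is a 1,5-electrocyclisation of a C-vinyl nitrile ylide.

One change separates the two structures: the group on C4. The methoxymethyl member carries a methylene there with the methoxy oxygen on it; in the methoxy member that oxygen is bonded straight to C4. Everything else is shared. Each reactant is an open chain running C5, C1, C4, N7, C9, with a vinyl end at C1 and C5, a formal minus on C4, a formal plus on N7, and a methyl on C9, which is triple-bonded to N7. Bond changes, once for both: C9-C5 forms and closes the ring, and no bond breaks. C1-C5 drops to a single bond, C4-C1 rises to a double bond, and N7 and C9 are double-bonded in the product. The changed group stands on C4, which is not an end of the new bond: C4 is bonded to C1 and N7, and each of those is bonded to one end of it. Each product is a neutral five-membered ring containing one nitrogen, with the changed group on the ring carbon beside that nitrogen.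

One set of geometries, from B3LYP-D3(BJ)/def2-SVP, serves both kinds of energy, and the harmonic frequencies come from there too; for either member a barrier is the height above the reactant at its lowest located minimum; gaps of 1.0 kcal/mol or less are left uncalled; the numbers compared are barriers at B3LYP-D3(BJ)/def2-SVP in the gas phase; for the free energies every molecule counts as an ideal gas at 1 atm and 298.15 K.

In electronic energy the barrier is 13.9 kcal/mol for the methoxymethyl member and 10.1 kcal/mol for the methoxy member: the two lie 3.8 kcal/mol apart, and the methoxy member has the lower barrier.

The methoxymethyl member comes to a barrier of 13.7 kcal/mol in free energy, the methoxy member to one of 11.1 kcal/mol: the methoxy member has the lower barrier, by 2.6 kcal/mol.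

The barriers move by -0.2 kcal/mol for the methoxymethyl member and by +1.0 kcal/mol for the methoxy member between electronic energy and free energy; with its sign, as the methoxy member's barrier less the methoxymethyl member's, the gap reads -3.8 kcal/mol and then -2.6 kcal/mol: a move of 1.2 kcal/mol.

With 112 pairs of 98 reactions of this class counted, a gap moves by 0.4 kcal/mol in the median where a barrier moves by 0.8 kcal/mol (sizes alone), and by 1.1 kcal/mol or less in eight pairs of ten; where the gap is called in electronic energy, in 57 pairs, the order holds in free energy in 43, turns in 1 and is too close to call in 13; this pair is among those counted.

If a further pair of this class is in question, what the gap is in electronic energy serves as the estimate in free energy, and eight of ten stay within 1.1 kcal/mol of that; a barrier by itself moves by 0.8 kcal/mol in the median, at least twice as far as a gap (0.4 kcal/mol); what is counted is what the change of the kind of energy does to a pair's gap, not the error of the harmonic treatment.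

Worked on this pair: a move of 1.2 kcal/mol, beyond the allowance of 1.1 kcal/mol; the methoxy member has the lower barrier in electronic energy and in free energy alike: the order holds.

How often such an estimate holds was counted on some computed cases of the class; for further cases it may hold less often.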